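`CCNC[C:1]1(O)[O:2][NH:8]1`

Start with the bonds, as you always do in this course. Only one bond of the drawn structures has to go: C1-O2 breaks. Nothing new has to form. Look at the reactant, `CCNC[C:1]1(O)[O:2][NH:8]1`. C1, O2 and N8 make up a three-membered ring, and C1 also carries a hydroxyl group and the methylene carbon of the ethylamino side chain. What is left when the ring opens? You get `[H]/[O+]=[C:1](/CNCC)[NH:8][O-:2]`: an open chain in which N8 still holds both C1 and O2, O2 now bears a formal negative charge, and the former hydroxyl oxygen is drawn doubly bonded to C1 with a formal positive charge. At the saddle point the reacting atoms form a ring of three atoms, C1, O2 and N8.

Now you need energies, and a convention comes with them: unless something else is named, an energy here is an electronic energy at B3LYP-D3(BJ)/def2-SVP in the gas phase, and a barrier is counted from the minimum at the reactant end of the path. That is also the level at which the saddle point and the minima on both sides were optimised; the other levels are single points on those structures.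

How high is the climb out of the reactant minimum? The calculation gives a barrier of 34.8 kcal/mol in electronic energy above the minimum at the reactant end of the path at B3LYP-D3(BJ)/def2-SVP in the gas phase. And where does the path end? It gives a reaction energy of -3.7 kcal/mol in electronic energy between the minima at the two ends of the path at B3LYP-D3(BJ)/def2-SVP in the gas phase.

How much do these numbers move when you change the level? Take the functionals one after another. For the next functional the calculation gives a barrier of 38.8 kcal/mol in electronic energy above the minimum at the reactant end of the path at M06-2X/def2-TZVP//B3LYP-D3(BJ)/def2-SVP in the gas phase. Set against the starting level, going from B3LYP-D3(BJ)/def2-SVP to M06-2X/def2-TZVP//B3LYP-D3(BJ)/def2-SVP, in electronic energy in the gas phase, raises the barrier, counted from the minimum at the reactant end of the path, by 4.0 kcal/mol. What about the two ends of the path? Here the calculation gives a reaction energy of 3.0 kcal/mol in electronic energy between the minima at the two ends of the path at M06-2X/def2-TZVP//B3LYP-D3(BJ)/def2-SVP in the gas phase.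

On to the third functional. For the climb the calculation gives a barrier of 36.3 kcal/mol in electronic energy above the minimum at the reactant end of the path at ωB97M-V/def2-TZVP//B3LYP-D3(BJ)/def2-SVP in the gas phase. Again set against the starting level, going from B3LYP-D3(BJ)/def2-SVP to ωB97M-V/def2-TZVP//B3LYP-D3(BJ)/def2-SVP, in electronic energy in the gas phase, raises the barrier, counted from the minimum at the reactant end of the path, by 1.5 kcal/mol. And the ends of the path? The calculation gives a reaction energy of 3.3 kcal/mol in electronic energy between the minima at the two ends of the path at ωB97M-V/def2-TZVP//B3LYP-D3(BJ)/def2-SVP in the gas phase.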